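Look first at what sits on the reacting atoms in `[CH:5]#[N+:2][S-:4].c1ccc([C:1](c2ncco2)=[O:3])cc1>>c1ccc([C@@:1]2(c3ncco3)[CH:5]=[N:2][S:4][O:3]2)cc1`. The carbonyl carbon C1 carries a phenyl ring and an oxazole ring, and O3 is its oxygen. On the other partner, C5 bears one hydrogen and is triple-bonded to N2, which carries the positive formal charge, while S4 at the far end carries the negative one. What must change? C5-C1 forms, S4-O3 forms, and C1-O3 drops to a single bond. C5-N2, triple as drawn, is double in the product. The product holds a five-membered ring.

As drawn, from left to right, this step is a 1,3-dipolar cycloaddition of a nitrile sulfide to a carbonyl group.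

This way round is computed here as a rival to the other one; whether partners of these two kinds take it in an experiment is not said here.

So how high is the barrier of this step? Is that one number, and how far does it move with the kind of energy, the level and the medium?

You need a starting point, and here it is: what follows is electronic energy at ωB97M-V/def2-TZVP on geometries from B3LYP-D3(BJ)/def2-SVP in the gas phase wherever nothing else is named, with each barrier counted from the separated molecules. On that footing, the calculation gives a 16.2 kcal/mol barrier in electronic energy above the separated molecules at ωB97M-V/def2-TZVP//B3LYP-D3(BJ)/def2-SVP in the gas phase.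

Now go through the kinds of energy. With zero-point energy included, the saddle point has a 17.2 kcal/mol barrier in electronic energy with zero-point energy above the separated molecules at ωB97M-V/def2-TZVP//B3LYP-D3(BJ)/def2-SVP in the gas phase. In enthalpy, you read a 16.4 kcal/mol barrier in enthalpy above the separated molecules at ωB97M-V/def2-TZVP//B3LYP-D3(BJ)/def2-SVP in the gas phase. Free energy comes next, and the step shows a 28.6 kcal/mol barrier in free energy (harmonic, 1 atm) above the separated molecules at ωB97M-V/def2-TZVP//B3LYP-D3(BJ)/def2-SVP in the gas phase. What about the low modes? Treating them differently, the calculation arrives at a 29.2 kcal/mol barrier in free energy (low modes after Grimme, 1 atm) above the separated molecules at ωB97M-V/def2-TZVP//B3LYP-D3(BJ)/def2-SVP in the gas phase.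

One choice remains. A standard state fixes the concentration at which each dissolved molecule is counted when its free energy is quoted. Changing it, you find a 26.7 kcal/mol barrier in free energy (harmonic, 1 M) above the separated molecules at ωB97M-V/def2-TZVP//B3LYP-D3(BJ)/def2-SVP in the gas phase. With the low modes after Grimme, the step has a 27.3 kcal/mol barrier in free energy (low modes after Grimme, 1 M) above the separated molecules at ωB97M-V/def2-TZVP//B3LYP-D3(BJ)/def2-SVP in the gas phase.

Next, hold the structures still and change the level of theory. Here are the values side by side: keeping the structures of the saddle point and of the minima on both sides as B3LYP-D3(BJ)/def2-SVP gave them, the barrier in electronic energy above the separated molecules in the gas phase is 13.9 kcal/mol at B3LYP-D3(BJ)/def2-SVP, 21.5 kcal/mol at B3LYP/6-31G(d), 13.9 kcal/mol at B3LYP-D3(BJ)/6-31G(d), 15.9 kcal/mol at B3LYP-D3(BJ)/def2-TZVP and 16.2 kcal/mol at ωB97M-V/def2-TZVP. Now take the changes one at a time, each against the level of the geometries. In electronic energy in the gas phase, the change from B3LYP-D3(BJ)/def2-SVP to B3LYP/6-31G(d)//B3LYP-D3(BJ)/def2-SVP raises the barrier, counted from the separated molecules, by 7.6 kcal/mol. Restore the dispersion term on that basis set, and in electronic energy in the gas phase, the change from B3LYP-D3(BJ)/def2-SVP to B3LYP-D3(BJ)/6-31G(d)//B3LYP-D3(BJ)/def2-SVP moves the barrier, counted from the separated molecules, by 0.0 kcal/mol, which counts as about the same. And the triple-zeta basis? In electronic energy in the gas phase, the change from B3LYP-D3(BJ)/def2-SVP to B3LYP-D3(BJ)/def2-TZVP//B3LYP-D3(BJ)/def2-SVP raises the barrier, counted from the separated molecules, by 2.0 kcal/mol.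

Last, what does a continuum medium do? For the polar solvent, going from the gas phase to a conductor-like polarizable continuum model of acetonitrile at B3LYP-D3(BJ)/def2-SVP, in electronic energy, raises the barrier, counted from the separated molecules, by 4.4 kcal/mol, and going from the gas phase to the SMD (solvation model based on density) continuum model of acetonitrile at B3LYP-D3(BJ)/def2-SVP, in electronic energy, raises the barrier, counted from the separated molecules, by 4.4 kcal/mol. For the other solvent, going from the gas phase to a conductor-like polarizable continuum model of toluene at B3LYP-D3(BJ)/def2-SVP, in electronic energy, raises the barrier, counted from the separated molecules, by 2.3 kcal/mol, and going from the gas phase to the SMD (solvation model based on density) continuum model of toluene at B3LYP-D3(BJ)/def2-SVP, in electronic energy, raises the barrier, counted from the separated molecules, by 2.7 kcal/mol.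

And where does the step lead? The step has a -0.1 kcal/mol reaction energy in electronic energy between the minima at the two ends of the path at B3LYP-D3(BJ)/def2-SVP in the gas phase. It also has a -14.9 kcal/mol reaction energy in electronic energy between the minima at the two ends of the path at ωB97M-V/def2-TZVP//B3LYP-D3(BJ)/def2-SVP in the gas phase.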